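As drawn, `Cl[C:8]1=[CH:5]C[CH:9]=[CH:6]1.C/[N:3]=[CH:1]/c1cccc(F)c1>>C[N:3]1[C@@H:9]2C[C@@H:5]([C:8](Cl)=[CH:6]2)[C@H:1]1c1cccc(F)c1` puts a chlorine on C8, the ring atom doubly bonded to C5. The other double bond of the ring joins C9 and C6, and a methylene group links C5 and C9. On the imine, C1 carries a fluorophenyl ring and N3 carries a methyl group. The step drawn here, read from left to right, is a hetero-Diels-Alder reaction of a diene with a heterodienophile.

C5-C1 forms and C9-N3 forms. C1-N3 drops to a single bond, C5-C8 drops to a single bond and C6-C9 drops to a single bond, while C8-C6 rises to a double bond. At the transition state the reacting atoms form a ring of six atoms, in an endo arrangement.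

The forecaster reasoned that an imine with no electron-withdrawing group on nitrogen would be a weak partner. It reasoned that the carbon-nitrogen pi bond would be a strong bond to sacrifice. The forecaster expected a barrier above that of the all-carbon case because the imine would be a poor dienophile. The forecaster expected a reaction downhill by less than in the all-carbon case because the carbon-nitrogen pi bond would be stronger and the conjugation of the imine with the aryl ring would be lost.

For the energies that now follow, unless the sentence names something else, read every energy as electronic energy at ωB97M-V/def2-TZVP on geometries from B3LYP-D3(BJ)/def2-SVP in the gas phase and every barrier as measured from the separated molecules. The calculation gives a barrier that comes to 24.8 kcal/mol in electronic energy above the separated molecules at ωB97M-V/def2-TZVP//B3LYP-D3(BJ)/def2-SVP in the gas phase. As to the height of this climb, the blind forecast of 25.0 kcal/mol for the barrier in electronic energy above the separated molecules at ωB97M-V/def2-TZVP//B3LYP-D3(BJ)/def2-SVP in the gas phase lies 0.2 kcal/mol over the calculated value and counts as a hit.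

The same saddle point also carries a barrier that comes to 30.1 kcal/mol in electronic energy above the complex of the two partners at ωB97M-V/def2-TZVP//B3LYP-D3(BJ)/def2-SVP in the gas phase. The distance between the two starting points can be stated on the geometry's own level as well. Counted from the complex of the two partners the barrier in electronic energy at B3LYP-D3(BJ)/def2-SVP in the gas phase is 7.7 kcal/mol higher than counted from the separated molecules. One caution: in a basis of this size each partner borrows the other's basis functions once the two are close, which lowers the complex and the transition state by a few kcal/mol against the separated molecules (basis-set superposition).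

The same structures can then be taken through other levels of theory. On the geometries optimised at B3LYP-D3(BJ)/def2-SVP, the saddle point's and those of the minima on both sides, the barrier in electronic energy above the separated molecules in the gas phase comes to 18.5 kcal/mol at B3LYP-D3(BJ)/def2-SVP, 21.8 kcal/mol at M06-2X/6-311+G(d,p), 15.8 kcal/mol at PBE0-D3(BJ)/def2-SVP, 20.2 kcal/mol at PBE0-D3(BJ)/def2-TZVP and 24.8 kcal/mol at ωB97M-V/def2-TZVP. The geometry's own level serves as the reference for the shifts. Taking the first comparison, in electronic energy in the gas phase, the change from B3LYP-D3(BJ)/def2-SVP to M06-2X/6-311+G(d,p)//B3LYP-D3(BJ)/def2-SVP raises the barrier, counted from the separated molecules, by 3.3 kcal/mol. In the second comparison, in electronic energy in the gas phase, the change from B3LYP-D3(BJ)/def2-SVP to PBE0-D3(BJ)/def2-SVP//B3LYP-D3(BJ)/def2-SVP lowers the barrier, counted from the separated molecules, by 2.7 kcal/mol. In the third, in electronic energy in the gas phase, the change from B3LYP-D3(BJ)/def2-SVP to PBE0-D3(BJ)/def2-TZVP//B3LYP-D3(BJ)/def2-SVP raises the barrier, counted from the separated molecules, by 1.7 kcal/mol.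

Continuum solvent models enter last. At B3LYP-D3(BJ)/def2-SVP, in electronic energy, a conductor-like polarizable continuum model of acetonitrile in place of the gas phase raises the barrier, counted from the separated molecules, by 1.2 kcal/mol. With the other model of that solvent, at B3LYP-D3(BJ)/def2-SVP, in electronic energy, the SMD (solvation model based on density) continuum model of acetonitrile in place of the gas phase raises the barrier, counted from the separated molecules, by 1.8 kcal/mol. Turning to a second solvent, at B3LYP-D3(BJ)/def2-SVP, in electronic energy, a conductor-like polarizable continuum model of toluene in place of the gas phase moves the barrier, counted from the separated molecules, by 0.7 kcal/mol: the two values count as about the same. With the other model of this solvent, at B3LYP-D3(BJ)/def2-SVP, in electronic energy, the SMD (solvation model based on density) continuum model of toluene in place of the gas phase raises the barrier, counted from the separated molecules, by 1.8 kcal/mol.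

Where does the step lead? The reaction has a reaction energy of -16.1 kcal/mol in electronic energy between the separate, relaxed molecules of the two sides at ωB97M-V/def2-TZVP//B3LYP-D3(BJ)/def2-SVP in the gas phase. The blind forecast of -15.0 kcal/mol for the reaction energy in electronic energy between the separate, relaxed molecules of the two sides at ωB97M-V/def2-TZVP//B3LYP-D3(BJ)/def2-SVP in the gas phase lies 1.1 kcal/mol over the calculated value and counts as a hit. The path has a reaction energy of -10.5 kcal/mol in electronic energy between the minima at the two ends of the path at ωB97M-V/def2-TZVP//B3LYP-D3(BJ)/def2-SVP in the gas phase. Its ends also carry a reaction energy of -6.2 kcal/mol in electronic energy between the minima at the two ends of the path at B3LYP-D3(BJ)/def2-SVP in the gas phase.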